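Good, let us begin with what you can read off the drawing: `FC(F)(F)/[CH:6]=[CH:4]/[CH:2]=[CH2:1].NC(=O)[CH:9]=[CH2:3]>>NC(=O)[C@H:9]1[CH2:1][CH:2]=[CH:4][C@H:6](C(F)(F)F)[CH2:3]1`. What sits on the reacting atoms? C6 carries the trifluoromethyl group, and C9 carries the carbamoyl group. C1 and C3 are methylene ends, and C2 and C4 are the inner carbons of the chain, each bearing one hydrogen.

The step drawn here, read from left to right, is a Diels-Alder reaction.

Which bonds change? C1-C9 forms and C6-C3 forms, and the product as drawn holds a ring of six atoms. C1-C2 drops to a single bond, C4-C6 drops to a single bond and C9-C3 drops to a single bond, while C2-C4 rises to a double bond.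

The saddle point and the minima on both sides were optimised at B3LYP-D3(BJ)/def2-SVP. At that saddle point the reacting atoms form a ring of six atoms, and the structure is the exo one. Every other level you meet today is a single point on those optimised structures.

What do you want to know now? How high is the barrier at each level? How far apart do the levels put it? And what happens at the product end of the path?

One convention before the numbers: energies are given in electronic energy at B3LYP-D3(BJ)/def2-SVP in the gas phase, unless something else is named, and a barrier is counted from the separated molecules.

Your starting point in the calculation is a barrier of 9.9 kcal/mol in electronic energy above the separated molecules at B3LYP-D3(BJ)/def2-SVP in the gas phase. Change the basis set alone, and you have a barrier of 9.6 kcal/mol in electronic energy above the separated molecules at B3LYP-D3(BJ)/6-31G(d)//B3LYP-D3(BJ)/def2-SVP in the gas phase. Now take another functional on another basis set, which brings a barrier of 14.1 kcal/mol in electronic energy above the separated molecules at M06-2X/6-311+G(d,p)//B3LYP-D3(BJ)/def2-SVP in the gas phase. The last functional runs on the basis set of the geometry, and there you find a barrier of 13.9 kcal/mol in electronic energy above the separated molecules at ωB97X-D/def2-SVP//B3LYP-D3(BJ)/def2-SVP in the gas phase.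

And the product end? The geometry's own level provides a reaction energy in electronic energy between the separate, relaxed molecules of the two sides at B3LYP-D3(BJ)/def2-SVP in the gas phase that comes to -48.7 kcal/mol. With the basis set changed, you read a reaction energy in electronic energy between the separate, relaxed molecules of the two sides at B3LYP-D3(BJ)/6-31G(d)//B3LYP-D3(BJ)/def2-SVP in the gas phase that comes to -48.1 kcal/mol. The next single point brings a reaction energy in electronic energy between the separate, relaxed molecules of the two sides at M06-2X/6-311+G(d,p)//B3LYP-D3(BJ)/def2-SVP in the gas phase that comes to -49.7 kcal/mol. The last one brings a reaction energy in electronic energy between the separate, relaxed molecules of the two sides at ωB97X-D/def2-SVP//B3LYP-D3(BJ)/def2-SVP in the gas phase that comes to -56.6 kcal/mol.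

How large is each difference in the barrier? Take the levels in the order you have just heard them. For the change of basis set, set against B3LYP-D3(BJ)/def2-SVP, B3LYP-D3(BJ)/6-31G(d)//B3LYP-D3(BJ)/def2-SVP moves the barrier, counted from the separated molecules, by 0.3 kcal/mol, which counts as about the same, both in electronic energy in the gas phase. Turning to the next single point, set against B3LYP-D3(BJ)/def2-SVP, M06-2X/6-311+G(d,p)//B3LYP-D3(BJ)/def2-SVP raises the barrier, counted from the separated molecules, by 4.1 kcal/mol, both in electronic energy in the gas phase. Finally, set against B3LYP-D3(BJ)/def2-SVP, ωB97X-D/def2-SVP//B3LYP-D3(BJ)/def2-SVP raises the barrier, counted from the separated molecules, by 3.9 kcal/mol, both in electronic energy in the gas phase.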